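Start with the reacting atoms as drawn in `C/[N:8]=[C:3](\C)[O:2][C:6](=O)C1CC1`. N8 carries a methyl group and is double-bonded to C3. C3 carries a methyl group of its own and is also bonded to O2. O2 links C3 to C6, a carbonyl carbon that also bears a three-membered carbon ring. In `C[C:3](=[O:2])[N:8](C)[C:6](=O)C1CC1` the nitrogen holds three carbon groups: its methyl group, an acetyl group built around C3 and O2, and the acyl group around C6. In the same step N8-C6 forms and O2-C6 breaks, C3-O2 rises to a double bond, and C3-N8 drops to a single bond.

The saddle point of this acyl transfer and the minima on both sides were optimised at B3LYP-D3(BJ)/def2-SVP in the gas phase. Each other level here is a single point on those geometries. How high is the barrier to carrying the acyl group from oxygen to nitrogen? How much energy separates the two sides? And how far do those numbers differ from level to level?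

For the energies that now come in, the level is B3LYP-D3(BJ)/def2-SVP in the gas phase and the energies are given in electronic energy, unless something else is named; a barrier is counted from the reactant at its lowest located minimum. The acyl transfer faces a barrier of 19.5 kcal/mol in electronic energy above the reactant at its lowest located minimum at B3LYP-D3(BJ)/def2-SVP in the gas phase. For the change from `C/N=C(\C)OC(=O)C1CC1` to `CC(=O)N(C)C(=O)C1CC1`, the calculation gives a reaction energy in electronic energy between the separate, relaxed molecules of the two sides at B3LYP-D3(BJ)/def2-SVP in the gas phase that comes to -18.6 kcal/mol.

Next in line is B3LYP-D3(BJ)/6-31G(d), a single point with a different basis set. On the same saddle point, the acyl transfer faces a barrier of 19.9 kcal/mol in electronic energy above the reactant at its lowest located minimum at B3LYP-D3(BJ)/6-31G(d)//B3LYP-D3(BJ)/def2-SVP in the gas phase. Between the two sides stands a reaction energy in electronic energy between the separate, relaxed molecules of the two sides at B3LYP-D3(BJ)/6-31G(d)//B3LYP-D3(BJ)/def2-SVP in the gas phase that comes to -16.8 kcal/mol. In electronic energy in the gas phase, the change from B3LYP-D3(BJ)/def2-SVP to B3LYP-D3(BJ)/6-31G(d)//B3LYP-D3(BJ)/def2-SVP moves the barrier, counted from the reactant at its lowest located minimum, by 0.4 kcal/mol, which counts as about the same.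

Then comes M06-2X/6-31G(d), which keeps that basis set and brings in a different functional. Here the acyl transfer faces a barrier of 24.0 kcal/mol in electronic energy above the reactant at its lowest located minimum at M06-2X/6-31G(d)//B3LYP-D3(BJ)/def2-SVP in the gas phase. Between the two sides the calculation places a reaction energy in electronic energy between the separate, relaxed molecules of the two sides at M06-2X/6-31G(d)//B3LYP-D3(BJ)/def2-SVP in the gas phase that comes to -16.4 kcal/mol. In electronic energy in the gas phase, the change from B3LYP-D3(BJ)/def2-SVP to M06-2X/6-31G(d)//B3LYP-D3(BJ)/def2-SVP raises the barrier, counted from the reactant at its lowest located minimum, by 4.5 kcal/mol.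

The remaining level goes back to the basis set of the optimisation and brings in another functional. The acyl transfer now faces a barrier of 18.5 kcal/mol in electronic energy above the reactant at its lowest located minimum at PBE0-D3(BJ)/def2-SVP//B3LYP-D3(BJ)/def2-SVP in the gas phase. Between `C/N=C(\C)OC(=O)C1CC1` and `CC(=O)N(C)C(=O)C1CC1` stands a reaction energy in electronic energy between the separate, relaxed molecules of the two sides at PBE0-D3(BJ)/def2-SVP//B3LYP-D3(BJ)/def2-SVP in the gas phase that comes to -19.7 kcal/mol.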